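The step is drawn as `CC(C)(C)O[CH2:7]/[CH:11]=[CH:3]\[CH:6]=[CH:2]/[CH:10]=[CH2:1]>>CC(C)(C)O\[CH:7]=[CH:11]/[CH:3]=[CH:6]\[CH:2]=[CH:10]/[CH3:1]`. On the left a tert-butoxy group sits through its oxygen on C7, which also bears H7 and is joined to C11. C1 is a methylene end. Reading across the arrow, the H7-C7 bond breaks and the H7-C1 bond forms. C7-C11, C3-C6 and C2-C10 rise to double bonds, while C11-C3, C6-C2 and C10-C1 drop to single bonds. The oxygen ends up on an alkene carbon, and C1 becomes a methyl group.

As drawn, from left to right, this step is a [1,7]-sigmatropic hydrogen shift.

From these structures one would expect the two inner cis double bonds to hold C7 and C1 close. The forecaster reasoned that reaching the cyclic arrangement would cost only a twisting that gives up some conjugation. It expected the migrating hydrogen to carry partial hydride character. It also expected C7 to acquire some positive character, and it thought that the oxygen lone pair would stabilise that carbon. The barrier should therefore lie somewhat below that of the bare hydrocarbon shift. For the energy of the whole step, the forecaster reasoned that the oxygen lone pair would conjugate with the entire chain in the product. A terminal alkene would also give way to a methyl-capped internal one. It judged that these gains should outweigh the cost of the all-cis chain and of the exchanged carbon-hydrogen bond. The step should therefore be exothermic.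

For the numbers, the level is ωB97M-V/def2-TZVP//B3LYP-D3(BJ)/def2-SVP in the gas phase and the energies are given in electronic energy, unless something else is named; a barrier is counted from the reactant at its lowest located minimum. The calculation finds a 24.6 kcal/mol barrier in electronic energy above the reactant at its lowest located minimum at ωB97M-V/def2-TZVP//B3LYP-D3(BJ)/def2-SVP in the gas phase. The blind forecast of 22.0 kcal/mol for the barrier in electronic energy above the reactant at its lowest located minimum at ωB97M-V/def2-TZVP//B3LYP-D3(BJ)/def2-SVP in the gas phase was 2.6 kcal/mol too low.

Zero-point energy is the vibrational energy that a molecule keeps even at absolute zero. Once it is included, the climb comes to a 22.2 kcal/mol barrier in electronic energy with zero-point energy above the reactant at its lowest located minimum at ωB97M-V/def2-TZVP//B3LYP-D3(BJ)/def2-SVP in the gas phase. Next comes a 21.2 kcal/mol barrier in enthalpy above the reactant at its lowest located minimum at ωB97M-V/def2-TZVP//B3LYP-D3(BJ)/def2-SVP in the gas phase. The step then shows a 24.9 kcal/mol barrier in free energy (harmonic, 1 atm) above the reactant at its lowest located minimum at ωB97M-V/def2-TZVP//B3LYP-D3(BJ)/def2-SVP in the gas phase. The treatment of the low modes brings a 23.9 kcal/mol barrier in free energy (low modes after Grimme, 1 atm) above the reactant at its lowest located minimum at ωB97M-V/def2-TZVP//B3LYP-D3(BJ)/def2-SVP in the gas phase.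

The same structures can be taken through other methods. The barrier in electronic energy above the reactant at its lowest located minimum in the gas phase, always with the saddle point and the minima on both sides as optimised at B3LYP-D3(BJ)/def2-SVP, comes to 18.1 kcal/mol at B3LYP-D3(BJ)/def2-SVP, 20.0 kcal/mol at B3LYP-D3(BJ)/6-31G(d), 21.2 kcal/mol at B3LYP-D3(BJ)/def2-TZVP, 16.3 kcal/mol at PBE0-D3(BJ)/def2-SVP and 24.6 kcal/mol at ωB97M-V/def2-TZVP.

Continuum solvent comes last. Going from the gas phase to the SMD (solvation model based on density) continuum model of acetonitrile at B3LYP-D3(BJ)/def2-SVP, in electronic energy, moves the barrier, counted from the reactant at its lowest located minimum, by 0.3 kcal/mol, which counts as about the same, and going from the gas phase to the SMD (solvation model based on density) continuum model of toluene at B3LYP-D3(BJ)/def2-SVP, in electronic energy, moves the barrier, counted from the reactant at its lowest located minimum, by 0.0 kcal/mol, which counts as about the same.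

The step leads on to its product with a -10.4 kcal/mol reaction energy in electronic energy between the minima at the two ends of the path at ωB97M-V/def2-TZVP//B3LYP-D3(BJ)/def2-SVP in the gas phase. The blind forecast of -6.0 kcal/mol for the reaction energy in electronic energy between the separate, relaxed molecules of the two sides at ωB97M-V/def2-TZVP//B3LYP-D3(BJ)/def2-SVP in the gas phase was 2.0 kcal/mol too high, which counts as a hit.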